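`C[S:2]C.CCC[CH2:9][F:1]`

Let us start with what is on the board. S2 carries two methyl groups. C9 is a methylene carbon at the end of a chain of four carbons, it bears F1, and its other carbon neighbour is a further methylene. Written out in full, the step is `C[S:2]C.CCC[CH2:9][F:1]>>CCC[CH2:9][S+:2](C)C.[F-:1]`. The step drawn here, read from left to right, is a bimolecular alkylation of a sulfide by an alkyl halide to a sulfonium salt. Two bond changes are marked for us: S2-C9 forms and C9-F1 breaks. On the right-hand side S2 carries a positive charge and three carbons, and F1 stands alone as an anion.

Let us hear what a forecaster expected from these structures alone. The forecaster reasoned that S2 would attack C9 from the side opposite F1. It thought the carbon-fluorine bond would be short and strong, and it judged fluoride to be a poor leaving group. It expected the strength of that bond to dominate the barrier. The forecaster pictured one transition state and no intermediate on the path. It concluded that the two bonds would change together through the same inversion at C9. The transition state should lie late, since the sulfur would have to come close and the carbon-fluorine bond would have to stretch before fluoride could be released.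

Now we turn to the calculation, and first to what its numbers stand for. What follows is electronic energy at B3LYP-D3(BJ)/ma-def2-SVP (with p functions on hydrogen) in a conductor-like polarizable continuum model of acetonitrile wherever nothing else is named, with each barrier counted from the complex of the two partners; the geometries were optimised in that medium too. By bond order is meant the Wiberg bond order in the IAO basis.

Let us put a finger on S2-C9 and C9-F1 on the way up: at 27% of the stretch of the path in which the bonds change the electronic energy at B3LYP-D3(BJ)/ma-def2-SVP (with p functions on hydrogen) in a conductor-like polarizable continuum model of acetonitrile is 22.0 kcal/mol above the complex of the two partners, with S2-C9 at 2.61 Å (bond order 0.18), C9-F1 at 1.74 Å (0.59).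

Where does the transition state lie? The transition state comes at 55% of the stretch of the path in which the bonds change. On its place along the path: the blind forecast that the transition state would be late does not hold: judged by how far the bond changes have come at the transition state, 58% on average (under 40% early, over 60% late), the transition state is central; the per cent of the stretch says where it lies on the way, which is another measure.

How high does that transition state stand? The calculation gives a barrier of 36.0 kcal/mol in electronic energy above the complex of the two partners at ωB97M-V/def2-TZVP//B3LYP-D3(BJ)/ma-def2-SVP (with p functions on hydrogen) in a conductor-like polarizable continuum model of acetonitrile. Beside it we write a barrier of 29.2 kcal/mol in electronic energy above the complex of the two partners at B3LYP-D3(BJ)/ma-def2-SVP (with p functions on hydrogen) in a conductor-like polarizable continuum model of acetonitrile. The blind forecast of 30.0 kcal/mol for the barrier in electronic energy above the complex of the two partners at B3LYP-D3(BJ)/ma-def2-SVP (with p functions on hydrogen) in a conductor-like polarizable continuum model of acetonitrile lies 0.8 kcal/mol over the calculated value and counts as a hit.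

For the sequence of the two bond changes, the blind forecast that the two bonds would change together along the path is left without a verdict here. The forecast that the path would run in one stage holds: the path has a single stage.

Then we return to S2-C9 and C9-F1 once more: at 77% of the stretch of the path in which the bonds change the electronic energy at B3LYP-D3(BJ)/ma-def2-SVP (with p functions on hydrogen) in a conductor-like polarizable continuum model of acetonitrile is 25.5 kcal/mol above the complex of the two partners, with S2-C9 at 2.16 Å (bond order 0.72), C9-F1 at 2.25 Å (0.12). The point at 77% of that stretch is not the path's end: its energy stands 17.3 kcal/mol above the minimum at the product end of the path. The calculation finds a reaction energy of 8.2 kcal/mol in electronic energy between the minima at the two ends of the path at B3LYP-D3(BJ)/ma-def2-SVP (with p functions on hydrogen) in a conductor-like polarizable continuum model of acetonitrile.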